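What sits at the labelled atoms of `C=CC[C@@H]1C[C@H:4]2[CH:7]=[C:8](C(=O)OC)[C@@H:5]1[O:1][C:9]2=O>>C=CC[C@@H]1C[CH:4]=[CH:7][C:8](C(=O)OC)=[CH:5]1.O=[C:9]=[O:1]`? On the left side, C8 carries the ester group, a methyl ester joined through its carbonyl carbon, and C8 is double-bonded to C7, which bears one hydrogen. C5 stands next to C8. It bears one hydrogen and O1, and its other ring neighbour is the carbon that carries the allyl group. C4 bears one hydrogen and is bonded to C7, to the carbonyl carbon C9 and to a ring methylene. That methylene links C4 to the allyl-bearing carbon, which has one hydrogen of its own.

As drawn, from left to right, this step is a retro-Diels-Alder loss of carbon dioxide from the bicyclic adduct of a 2-pyrone and an alkene.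

How is the reactant `C=CC[C@@H]1C[C@H:4]2[CH:7]=[C:8](C(=O)OC)[C@@H:5]1[O:1][C:9]2=O` built? Its carbocycle has six members, and a lactone bridge of one oxygen and one carbonyl carbon spans that ring. O1 is bonded to C5 and to C9, and C9 carries a carbonyl oxygen and is bonded to C4. C4 and C5 are the two bridgehead carbons. Between them run three links of two atoms each: C7 and C8 with the ester group, O1 and C9 of the lactone, and the methylene with the allyl-bearing carbon.

Which bonds break? Two bonds break, C4-C9 and C5-O1. These are the two links that tie the lactone bridge to the carbocycle. The bridge leaves as one molecule, `O=[C:9]=[O:1]`, which is carbon dioxide. In it O1-C9 rises to a double bond, and C9 holds two oxygens and nothing else.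

What becomes of the carbocycle? C4-C7 rises to a double bond, C8-C5 rises to a double bond, and C7-C8 drops to a single bond. The product `C=CC[C@H]1[CH:5]=[C:8](C(=O)OC)[CH:7]=[CH:4]C1` is a cyclohexadiene whose two double bonds are joined through C7-C8.

What stays as it was? The ester group stays on C8, which now stands in the diene between C7 and C5. The allyl group stays on its saturated ring carbon next to C5, and its terminal double bond has no part in the drawn change. The ring methylene still stands between that carbon and C4.

Counted from the minimum at the reactant end of the path, the energies are electronic, at B3LYP-D3(BJ)/def2-SVP in the gas phase; how far a bond has come is measured by the share made of its change in Wiberg bond order from end to end of the path. 32.3 kcal/mol up to the saddle point, -7.3 kcal/mol from end to end of the path. The saddle point has C4-C9 at 1.83 Å (bond order 0.55) and C5-O1 at 2.16 Å (bond order 0.27).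

On the mean the two breaking bonds have come 56% of their way at the saddle point; the 246 steps of its class computed alike show a median of 54%, eight of ten between 53% and 55%: this step lies at the upper edge of that span, within a point of its end. Cut in two at their median reaction energy, -9.5 kcal/mol, these steps stand so: the more downhill half has its saddle points at a median of 54%, the other half at 54%: within a point of each other: in this class the two halves do not part; this step is of the less downhill half. Three classes, computed alike and ordered by their median reaction energies, each with that median and, behind it, the median of how far the bonds have come at its saddle points: an oxidation of a sulfide or thiophene at sulfur by a peracid, 80 steps: -41.9 kcal/mol, 26%; this step's class, 246 steps: -9.5 kcal/mol, 54%; a four-centre elimination of a hydrogen halide, 60 steps: +14.1 kcal/mol, 50%.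

In 0 of every 100 steps of this step's class the bond that stands in C4-C9's place is further along at the saddle point than the one in C5-O1's, in 100 the other way round; in 0 the two are level or no call can be made; in this step C5-O1 is the further along. Within one point of the median of this step's class: there lie eight of ten or more of its steps, and so much a next step of the class has to allow for. At the more reliable ωB97M-V/def2-TZVP the median reaction energy for the oxidation of a sulfide or thiophene at sulfur by a peracid would be about -52 kcal/mol in place of -41.9 kcal/mol.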